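`CC[C:1]#[N+:8][O-:9].CC[C:2]#[C:5]C`

An ethyl group sits on C1 of `CC[C:1]#[N+:8][O-:9]`, and C1 is triply bonded to N8, which carries O9; N8 bears a positive formal charge and O9 a negative one. In `CC[C:2]#[C:5]C` the triple bond C2-C5 carries an ethyl group on C2 and a methyl group on C5. The step as drawn is `CC[C:1]#[N+:8][O-:9].CC[C:2]#[C:5]C>>CC[c:1]1[n:8][o:9][c:5](C)[c:2]1CC`. As drawn, from left to right, this step is a 1,3-dipolar cycloaddition of a nitrile oxide to an alkyne. Bonds C1-C2 and O9-C5 form, and the drawn product holds a five-membered ring of C1, N8, O9, C5 and C2.

From the structures one would expect no strong polarisation of the alkyne, since neither alkyl group should activate it. The forecaster reasoned that an internal alkyne would be a slower partner than a terminal one. It reasoned that pairing the ethyl-bearing C2 with the ethyl-bearing C1 should raise the barrier a little. The forecaster argued that turning two pi bonds into two sigma bonds should drive the reaction energy negative. It expected the aromatic product ring and the high-energy dipole to add to that gain. The forecaster thought that ethyl groups on adjacent ring carbons would trim the gain slightly.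

What follows is electronic energy at ωB97M-V/def2-TZVP on geometries from B3LYP-D3(BJ)/def2-SVP in the gas phase, with each barrier counted from the separated molecules, wherever nothing else is named. For this saddle point the calculation finds a barrier that comes to 16.8 kcal/mol above the separated molecules, in electronic energy at ωB97M-V/def2-TZVP//B3LYP-D3(BJ)/def2-SVP in the gas phase. The blind forecast of 17.0 kcal/mol for the barrier in electronic energy above the separated molecules at ωB97M-V/def2-TZVP//B3LYP-D3(BJ)/def2-SVP in the gas phase proved 0.2 kcal/mol too high, which counts as a hit.

A second zero for the count is the complex that the two partners form. From that minimum the same saddle point has a barrier that comes to 21.7 kcal/mol above the complex of the two partners, in electronic energy at ωB97M-V/def2-TZVP//B3LYP-D3(BJ)/def2-SVP in the gas phase. The two zeros can also be compared on the level used for the geometries. Counted from the complex of the two partners the barrier in electronic energy at B3LYP-D3(BJ)/def2-SVP in the gas phase is 6.5 kcal/mol higher than counted from the separated molecules. One caution: in a basis of this size each partner borrows the other's basis functions once the two are close, which lowers the complex and the transition state by a few kcal/mol against the separated molecules (basis-set superposition).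

The structures can stay fixed while the method for the energy changes. With the saddle point and the minima on both sides kept as optimised at B3LYP-D3(BJ)/def2-SVP, the barrier in electronic energy above the separated molecules in the gas phase comes to 12.6 kcal/mol at B3LYP-D3(BJ)/def2-SVP, 10.9 kcal/mol at B3LYP-D3(BJ)/6-31G(d), 16.4 kcal/mol at ωB97X-D/def2-SVP and 16.8 kcal/mol at ωB97M-V/def2-TZVP. With B3LYP-D3(BJ)/def2-SVP as the reference, B3LYP-D3(BJ)/6-31G(d)//B3LYP-D3(BJ)/def2-SVP gives a barrier, counted from the separated molecules, that is 1.7 kcal/mol lower, in electronic energy in the gas phase. With B3LYP-D3(BJ)/def2-SVP as the reference, ωB97X-D/def2-SVP//B3LYP-D3(BJ)/def2-SVP gives a barrier, counted from the separated molecules, that is 3.8 kcal/mol higher, in electronic energy in the gas phase.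

What remains is where the step leads, the ring product. The path ends with a -77.8 kcal/mol reaction energy between the minima at the two ends of the path, in electronic energy at ωB97M-V/def2-TZVP//B3LYP-D3(BJ)/def2-SVP in the gas phase. The same two minima also have a -72.8 kcal/mol reaction energy between the minima at the two ends of the path, in electronic energy at B3LYP-D3(BJ)/def2-SVP in the gas phase. The two sides as separate molecules have a -82.7 kcal/mol reaction energy between the separate, relaxed molecules of the two sides, in electronic energy at ωB97M-V/def2-TZVP//B3LYP-D3(BJ)/def2-SVP in the gas phase. The blind forecast of -70.0 kcal/mol for the reaction energy in electronic energy between the separate, relaxed molecules of the two sides at ωB97M-V/def2-TZVP//B3LYP-D3(BJ)/def2-SVP in the gas phase proved 12.7 kcal/mol too high.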